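`CC1(C)C[C:10]([C:5](=[O:1])[O-:4])([N+:3](=[O:8])[O-:2])C1`

Question: from the structures alone, how high is the barrier of this step, how long is C5-C10 at its transition state, and where along the path does that transition state lie?

The forecaster could see the structures, the bonds that change, the level and the medium; it could see no number of the calculation. The reaction as drawn is `CC1(C)C[C:10]([C:5](=[O:1])[O-:4])([N+:3](=[O:8])[O-:2])C1>>CC1(C)C[C:10](=[N+:3]([O-:8])[O-:2])C1.[C:5](=[O:1])=[O:4]`. The step drawn here, read from left to right, is a loss of carbon dioxide from a nitroacetate anion.

The reactant `CC1(C)C[C:10]([C:5](=[O:1])[O-:4])([N+:3](=[O:8])[O-:2])C1` has a four-membered carbon ring. C10 is one of the ring atoms, and it carries both the carboxylate carbon C5 and the nitro nitrogen N3. The ring carbon opposite C10 bears two methyl groups. The reactant has formal negative charges on O4 and O2 and a formal positive charge on N3. Of the bonds drawn, only C5-C10 breaks. C5 leaves with O1 and O4 as carbon dioxide, `[O:1]=[C:5]=[O:4]`, and the ring remains as `CC1(C)C[C:10](=[N+:3]([O-:8])[O-:2])C1`, with C10 doubly bonded to N3. As drawn, C10-N3 rises to a double bond, N3-O8 drops to a single bond and O4-C5 rises to a double bond.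

The forecaster reasoned that the electron pair left on C10 would flow into the nitro group. The forecaster judged that this excellent acceptor should supply a driving force and keep the barrier down. The forecaster thought that flattening C10 would help conjugation with the nitro group, and that the change at C10 within the four-membered ring would slightly raise the cost. On this reasoning the forecaster guessed a single figure for the barrier. The forecaster pictured C5-C10 stretching until the nitro group could take up the electron pair and the departing fragment neared linear carbon dioxide. The forecaster reasoned that the flow into the nitro group would begin fairly early, and that the transition state would sit about midway along the path. The forecaster concluded that the transition state would be central, and it guessed a single value for the C5-C10 distance there.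

Now the calculation, starting with the height of the climb. Unless something else is named, an energy here is an electronic energy at ωB97M-V/def2-TZVP on geometries from B3LYP-D3(BJ)/ma-def2-SVP (with p functions on hydrogen) in a conductor-like polarizable continuum model of water and a barrier is counted from the minimum at the reactant end of the path; the geometries were optimised in that medium too. For the medium of the geometries, the barrier, counted from the reactant at its lowest located minimum, rises by 3.4 kcal/mol on the way from the gas phase into a conductor-like polarizable continuum model of water, at B3LYP-D3(BJ)/ma-def2-SVP (with p functions on hydrogen), both on the geometries optimised in a conductor-like polarizable continuum model of water, in electronic energy. With a second medium, the barrier, counted from the reactant at its lowest located minimum, rises by 3.1 kcal/mol on the way from the gas phase into a conductor-like polarizable continuum model of dichloromethane, at B3LYP-D3(BJ)/ma-def2-SVP (with p functions on hydrogen), both on the geometries optimised in a conductor-like polarizable continuum model of water, in electronic energy. With a third, the barrier, counted from the reactant at its lowest located minimum, rises by 3.3 kcal/mol on the way from the gas phase into a conductor-like polarizable continuum model of acetonitrile, at B3LYP-D3(BJ)/ma-def2-SVP (with p functions on hydrogen), both on the geometries optimised in a conductor-like polarizable continuum model of water, in electronic energy. Across the levels, the barrier in electronic energy above the minimum at the reactant end of the path in a conductor-like polarizable continuum model of water, always with the saddle point and the minima on both sides as optimised at B3LYP-D3(BJ)/ma-def2-SVP (with p functions on hydrogen), comes to 15.5 kcal/mol at B3LYP-D3(BJ)/ma-def2-SVP (with p functions on hydrogen), 13.5 kcal/mol at B3LYP-D3(BJ)/def2-TZVP, 17.9 kcal/mol at M06-2X/def2-TZVP, 17.0 kcal/mol at PBE0-D3(BJ)/def2-TZVP and 19.7 kcal/mol at ωB97M-V/def2-TZVP. The blind forecast of 21.0 kcal/mol for the barrier in electronic energy above the minimum at the reactant end of the path at ωB97M-V/def2-TZVP//B3LYP-D3(BJ)/ma-def2-SVP (with p functions on hydrogen) in a conductor-like polarizable continuum model of water came out 1.3 kcal/mol too high, which counts as a hit.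

The step as a whole carries a reaction energy that comes to 13.9 kcal/mol between the minima at the two ends of the path, in electronic energy at ωB97M-V/def2-TZVP//B3LYP-D3(BJ)/ma-def2-SVP (with p functions on hydrogen) in a conductor-like polarizable continuum model of water.

Turning to the breaking bond, the transition state has a single imaginary frequency of 350i cm-1. The optimised structures give a C5-C10 distance of 1.57 Å at the reactant end of the path and a C5-C10 distance of 2.33 Å at the transition state. The forecast of 2.10 Å for C5-C10 came out 0.23 Å too short.

There remains the look of the transition state. By bond order is meant the Wiberg bond order in the IAO basis, by charge the IAO charge, at B3LYP-D3(BJ)/ma-def2-SVP (with p functions on hydrogen). The breaking bond shows a bond order of 0.19 for C5-C10 at the transition state. Around C5 the calculation has a bond order of 1.81 for O4-C5 and a bond order of 1.81 for C5-O1. Around N3 it has a bond order of 1.29 for C10-N3, a bond order of 1.24 for N3-O8 and a bond order of 1.24 for N3-O2. C5-C10 stands at 79% of its change in bond order. Along the path the bonds change in one stage. The blind forecast that the transition state would be central does not hold: this is a late transition state.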